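`O/C=[CH:2]/[C-:7]=[NH2+:9]`

A sceptic's opening question is plain: which bonds change, and what is left behind when they have? In step 1 C7-H2 forms and C2-H2 breaks. The reactant is `[NH2+]=[C-]/C=C/O`, with labels `O/[CH:3]=[CH:2]/[C-:7]=[NH2+:9]`. Read along the backbone: a hydroxyl group sits on C3, C3 is double-bonded to C2, C2 is single-bonded to C7, and C7 is double-bonded to N9. C3 carries H3 and C2 carries H2. C7 carries no hydrogen at all and is drawn with a formal negative charge, next to a formal positive charge on N9. C2 and C7 are neighbours. The change is a hydrogen shift between adjacent carbons.

What does that leave behind? The product is `NC=C=CO`, with labels `O[CH:3]=[C:2]=[CH:7][NH2:9]`. Here C7 holds the former H2 and the amino group, C2 holds no hydrogen, and both formal charges are gone. Between the two drawings N9-C7 drops to a single bond and C7-C2 rises to a double bond. C2 then stands between two double bonds, one to C3 and one to C7.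

The drawings say what changes; they say nothing on height. What kind of energy is meant, whose calculation is it, and on what ground is a saddle point assigned to its two sides? All energies here are electronic energies, without zero-point or thermal corrections, at B3LYP-D3/TZVP in the gas phase; a barrier counts from the molecule before its step, optimised on its own. The RGD1 data set reports no path followed from any of these saddle points at a DFT level: it tied each to its reaction by a trained classifier; the energies, at B3LYP-D3/TZVP, are the set's; the bond orders and charges, at B3LYP-D3(BJ)/def2-SVP on its geometries, are ours. The data set lists steps 1 and 2 in the opposite direction: there the side told here as the reactant is listed as the product, and the barrier told here is counted from the data set's own energies of the saddle point and of that side. With that fixed, the calculation finds a barrier of 46.2 kcal/mol for step 1. Where does the product stand against the reactant? For these two sides the energies give a reaction energy of -9.4 kcal/mol for step 1.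

What does the saddle point itself look like? Three of the four atoms whose bonds change, C2, C7 and H2, form a ring there, and N9 sits outside it. How is H2 placed between the two carbons? The optimised structure has C2-H2 at 1.33 Å and C7-H2 at 1.32 Å at the saddle point of step 1. Distances are one measure; bond orders are the next. Throughout, by bond order is meant the Wiberg bond order in the IAO basis, by charge the IAO charge, at B3LYP-D3(BJ)/def2-SVP on the data set's geometries. On that measure this hydrogen is held by C2-H2 with a bond order of 0.43 at the saddle point of step 1 and C7-H2 with a bond order of 0.45. And the two backbone bonds that change their order? The picture holds N9-C7 with a bond order of 1.33 and C7-C2 with a bond order of 1.53.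

Now a joint has to be faced. What is a label worth once it is used in two entries of a data set? One atom, one label, from the first structure to the last: that is our bookkeeping. Among like atoms of a molecule the calculations do not say which one carries a label on.

In step 2 C2-H3 forms and C3-H3 breaks. In the reactant of this step, `[NH2:9][CH:7]=[C:2]=[CH:3]O`, C3 carries H3 and the hydroxyl group, and its neighbour C2 carries no hydrogen. This is a second hydrogen shift between adjacent carbons. What molecule does it give? The product is `[H]/[O+]=[C-]/C=C\N`, with labels `[H]/[O+]=[C-:3]/[CH:2]=[CH:7]\[NH2:9]`. Here C2 holds the former H3. C3 holds no hydrogen and is drawn with a formal negative charge, and the oxygen next to it is drawn with a formal positive charge and a double bond to C3. Between the two drawings C3-C2 drops to a single bond. The double bond from C2 to C7 is drawn as in the reactant of this step, with the former H2 and the amino group on C7.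

How high is the saddle point this time? The computed answer is a barrier of 59.6 kcal/mol for step 2. And the other direction? The way back has a reverse barrier of 48.3 kcal/mol for step 2. Beside it stands a reaction energy of 11.2 kcal/mol for step 2.

What is the shape at the top? The reacting atoms C3, C2 and H3 form a ring of three atoms at the saddle point. Where does H3 sit in that ring? The optimised geometry shows C3-H3 at 1.32 Å and C2-H3 at 1.32 Å at the saddle point of step 2. The bond orders to this hydrogen are those of C3-H3 with a bond order of 0.46 and C2-H3 with a bond order of 0.43. The carbon-carbon edge of the ring appears as C3-C2 with a bond order of 1.55.

From the first structure to the last, by the labels: C7-H2 and C2-H3 are there at the end and were not at the start; C2-H2 and C3-H3 were there at the start and are not at the end.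

With the last structure reached, what does the energy profile of this road look like as a whole? Each step is an entry of its own in the data set; we have joined them: one entry's product is the next entry's reactant, and its energies in the two entries agree within 0.05 kcal/mol. Whether a molecule would take this road, the numbers do not say. On one common scale there is the product of step 1 lying 9.4 kcal/mol below the starting molecule. At that molecule two directions can be set side by side: the way on from the product of step 1, 59.6 kcal/mol to get over step 2's saddle point, is higher than the way back, 55.6 kcal/mol to get over step 1's. On the two steps held against each other: the largest barrier, 59.6 kcal/mol, is step 2's, and no rise to a later saddle point is larger: judged by electronic energy, step 2 is the slowest step of this chain. On the last structure: the end of this chain lies 1.8 kcal/mol above the starting molecule. On the top of this road: the saddle point of step 2, 50.2 kcal/mol above the starting molecule, is the highest point of this chain. That height has its parts: the saddle point of step 2 lies 50.2 kcal/mol above the starting molecule: the product of step 1 lies 9.4 kcal/mol below the starting molecule, and step 2's barrier of 59.6 kcal/mol comes on top of that.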